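`C=[CH:8][C:3](=C)C.C[NH:5]C`

Four bonds have to be made or broken here, H5-C8, N5-C3, N5-H5 and C3-C8, in the reaction `C=[CH:8][C:3](=C)C.C[NH:5]C>>C=[C:3](C)[N:5](C)C.C=[CH2:8]`. A carbon-hydrogen bond forms, a carbon-nitrogen bond forms, a carbon-carbon bond breaks and a hydrogen-nitrogen bond breaks: this step and the other members of its class, steps that start from two molecules, taken from a public data set and computed anew, share this pattern of bonds. The class takes in which changing bonds share an atom and leaves out all else in a structure; in size the members go up to 10 non-hydrogen atoms. One molecule is isoprene, `C=[CH:8][C:3](=C)C`, a diene in which C3-C8 is the single bond between the two alkene units. C3 carries a methyl group and a methylene end, held by a double bond. C8 carries one hydrogen and the other methylene end, likewise held by a double bond. The second molecule is dimethylamine, `C[NH:5]C`, a secondary amine whose N5 carries two methyl groups and H5. In this one step, N5-H5 breaks and H5-C8 forms, while C3-C8 breaks and N5-C3 forms. The diene is cut at C3-C8, and the amine is cut at N5-H5. At the saddle point the reacting atoms H5, C8, C3 and N5 form a ring of four atoms. Two molecules result. One is the enamine `C=[C:3](C)[N:5](C)C`, in which C3 now bears N5 at the place that C8 held, and N5 bears three carbons: C3 and its two methyl groups. The other is ethene, `C=[CH2:8]`, in which C8 now bears the former H5 beside its original hydrogen.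

The two barriers are taken from the separated molecules; one level serves throughout, B3LYP-D3(BJ)/def2-SVP, for geometries and harmonic frequencies too; free energies are for ideal gases at 1 atm each, 298.15 K; in this class two molecules meet at the saddle point. From electronic to Gibbs free energy a barrier adds three changes: zero-point energy, thermal enthalpy, and entropy times minus the temperature. The electronic barrier of this step, 78.6 kcal/mol, becomes 90.4 kcal/mol in free energy: the correction amounts to +11.8 kcal/mol. The entropy term alone comes to +12.8 kcal/mol: at the saddle point two molecules move as one unit, and free motion has turned into vibration. +9.7 kcal/mol is the median correction over 88 of the class's steps, and +8.3 kcal/mol to +11.2 kcal/mol holds four in five of them; the step told here lies over that range. With 9.7 kcal/mol added, the electronic barrier met the barrier in free energy within 1.5 kcal/mol in at least four of five counted steps; the same serves for a further step of the class. For this step the sum is 88.3 kcal/mol, the computed barrier 90.4 kcal/mol: a gap of 2.1 kcal/mol, outside the margin.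

How often such an estimate holds was counted on some computed cases of the class; for further cases it may hold less often.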